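`C[C@@H](O)[C@@H:7](C)[C:9]#[N:8]`

Two bonds change in this rearrangement: C7-C9 breaks and C7-N8 forms. C9 and N8 are the two atoms of a cyano group, and they stay joined to each other throughout. In the reactant the cyano group hangs on C7 through its carbon end; in the product it hangs on C7 through its nitrogen end, N8 bears a formal positive charge and C9 a formal negative charge. The nitrile has become an isonitrile. The labelled equation of the 1-hydroxyethyl member is `C[C@@H](O)[C@@H:7](C)[C:9]#[N:8]>>C[C@@H](O)[C@@H:7](C)[N+:8]#[C-:9]`. C7 is a stereocentre with four different neighbours: a hydrogen atom, a methyl group, the migrating cyano group and one further group. That further group is the only thing that varies through the five members.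

What does the varied group look like in each case, and where does it sit? It is bonded directly to C7, the atom at which both changing bonds meet. In `C[C@@H](O)[C@@H:7](C)[C:9]#[N:8]` the carbon next to C7 carries a hydroxyl group and a methyl group and is a stereocentre of its own. In `CC(C)[C@@H:7](C)[C:9]#[N:8]` the same carbon carries two methyl groups, and the group is a pure hydrocarbon branch. In `CCC[C@@H:7](C)[C:9]#[N:8]` the group is an unbranched chain of three carbon atoms. In `COC[C@@H:7](C)[C:9]#[N:8]` a methylene carbon stands next to C7 and an ether oxygen comes one atom further out. In `CC(=O)[C@@H:7](C)[C:9]#[N:8]` the carbon next to C7 is a carbonyl carbon. As drawn, the members fall into groups. Isopropyl and propyl contain carbon and hydrogen only. The 1-hydroxyethyl and methoxymethyl members both have a singly bonded oxygen atom two bonds away from C7. The acetyl member is alone in having a doubly bonded oxygen atom at that distance, and alone in having an unsaturated carbon directly on C7. A second way of grouping counts the branches at the carbon next to C7: 1-hydroxyethyl and isopropyl are branched there, propyl and methoxymethyl are unbranched.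

How much energy does it take to swing the cyano group round from one end to the other, and how does the neighbouring group enter? A convention is needed before any value: energies are given in electronic energy at ωB97M-V/def2-TZVP//B3LYP-D3(BJ)/def2-SVP in the gas phase, unless something else is named, and a barrier is counted from the minimum at the reactant end of the path. The five computed barriers stand as follows, in rising order of the barrier in electronic energy above the minimum at the reactant end of the path at ωB97M-V/def2-TZVP//B3LYP-D3(BJ)/def2-SVP in the gas phase: the acetyl member, 56.2 kcal/mol, and the methoxymethyl member, 56.9 kcal/mol, and the propyl member, 57.0 kcal/mol, and the 1-hydroxyethyl member, 57.1 kcal/mol, and the isopropyl member, 57.1 kcal/mol, about the same. The spread over the members amounts to a range of 0.9 kcal/mol between the lowest and the highest value of the barrier in electronic energy above the minimum at the reactant end of the path at ωB97M-V/def2-TZVP//B3LYP-D3(BJ)/def2-SVP in the gas phase in the series. On the energies that belong to the geometry optimisation itself, the calculation finds a range of 1.3 kcal/mol between the lowest and the highest value of the barrier in electronic energy above the minimum at the reactant end of the path at B3LYP-D3(BJ)/def2-SVP in the gas phase in the series.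

Which other quantity changes from member to member? The reaction energy comes next. Nitrile and isonitrile differ in every member by the same exchange of bonds at C7, and the question is how the group on C7 shows in the difference between the two minima. The values run, in rising order of the reaction energy in electronic energy between the minima at the two ends of the path at ωB97M-V/def2-TZVP//B3LYP-D3(BJ)/def2-SVP in the gas phase: the propyl member, 18.9 kcal/mol, and the 1-hydroxyethyl member, 19.0 kcal/mol, and the isopropyl member, 19.0 kcal/mol, and the methoxymethyl member, 19.1 kcal/mol, and the acetyl member, 19.7 kcal/mol, about the same.

Where along the path does the saddle point lie? According to the calculation, the transition state is central in all five members. The geometry there can be asked about bond by bond, starting with the two hydrocarbon members. The optimised saddle point has lengths of 1.89 Å for C7-N8 and 1.91 Å for C7-C9 at the transition state of the isopropyl member. Its unbranched counterpart has lengths of 1.88 Å for C7-N8 and 1.89 Å for C7-C9 at the transition state of the propyl member. Among the members with a singly bonded oxygen, the structure with the hydroxyl group shows lengths of 1.85 Å for C7-N8 and 1.87 Å for C7-C9 at the transition state of the 1-hydroxyethyl member, and the ether shows lengths of 1.85 Å for C7-N8 and 1.85 Å for C7-C9 at the transition state of the methoxymethyl member. With the carbonyl carbon on C7, the saddle point has lengths of 1.85 Å for C7-N8 and 1.84 Å for C7-C9 at the transition state of the acetyl member.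

Distances are one measure of a changing bond, bond orders are another, and here the bond orders are of Wiberg's kind, in the IAO basis, at B3LYP-D3(BJ)/def2-SVP. How far has each of the two bonds come in the member with the carbonyl group? There, C7-N8 has made 44% of its change in bond order at the transition state of the acetyl member, and C7-C9 has made 56% of its change in bond order. For the branched hydrocarbon group, C7-N8 has made 44% of its change in bond order at the transition state of the isopropyl member, and C7-C9 has made 59% of its change in bond order.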